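Which bonds are made and broken in the step `CCC[C:5]#[N+:8][N-:2][C:4](c1ccccc1)=[O:1]>>CCC[c:5]1[n:8][n:2][c:4](-c2ccccc2)[o:1]1`, and what barrier does the calculation give for it? As drawn, from left to right, this step is a ring closure of an N-acyl nitrile imine to a 1,3,4-oxadiazole. C5-O1 is the bond that has to be made, and it is the one new bond of the step. No bond has to be broken outright: C4-O1 drops to a single bond, C5-N8 drops from a triple to a double bond, and N2-C4 rises to a double bond. The reactant is a single open-chain molecule whose reacting chain runs from C5 through N8 and N2 to C4 and ends at O1. C5 carries a propyl group and is joined to N8 by a triple bond. N8 bears a formal positive charge and N2 a formal negative charge, so the molecule is neutral overall, with the two charges on neighbouring nitrogen atoms. C4 is a carbonyl carbon: it holds O1 by a double bond, carries a phenyl group, and is attached to N2 by a single bond. The phenyl ring is the only ring in the reactant. The two ends of the chain, C5 and O1, are the atoms that have to meet. What is new in the product is a five-membered ring of O1, C5, N8, N2 and C4, closed by C5-O1. O1 now bears two carbons, C4 and C5, while C5 keeps the propyl group and C4 the phenyl group, and the formal charges are gone. Both barriers are electronic energies in the gas phase, counted from the reactant at its lowest located minimum, on geometries from B3LYP-D3(BJ)/def2-SVP. At M06-2X/def2-TZVP this step's barrier is 9.1 kcal/mol, at ωB97M-V/def2-TZVP 5.7 kcal/mol: a move by -3.4 kcal/mol. For that change the class's median is -3.2 kcal/mol over 97 steps computed alike; eight of ten lie between -3.4 kcal/mol and -3.1 kcal/mol; this step lies at the lower edge of that span. What to allow for on a next step of this class computed alike: 0.2 kcal/mol around the barrier at M06-2X/def2-TZVP with the class's median added, as in eight of ten or more of these steps. For this step too the sum came within the allowance: 5.9 kcal/mol, 0.2 kcal/mol from its barrier at ωB97M-V/def2-TZVP; with nothing added the two barriers lie 3.4 kcal/mol apart; this step is itself among the 97 steps counted.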